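How high is the barrier of this hydrogen shift, and how can one saddle point carry several numbers?

Start with the drawing, and read it slowly: `C[N+:8](=[CH2:6])[CH-:5]/[C:10](C)=[C:3](/CC#N)[CH3:2]>>C[N:8]([CH3:6])/[CH:5]=[C:10](/C)[C:3](CC#N)=[CH2:2]`. On the left, N8 bears the positive charge, a methyl group and a double bond to the methylene carbon C6. Next to it stands C5, a carbon with one hydrogen and the negative charge. C5 is bonded to C10, which bears a methyl group of its own and a double bond to C3. C3 bears two groups: a methylene carrying the cyano group, and the methyl carbon C2. On C2 sits H2, the atom that travels. On the right, the former H2 sits on C6, which is now a methyl group on a neutral N8, and C2 is a methylene end doubly bonded to C3.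

As drawn, from left to right, this step is a [1,6] shift of hydrogen from a methyl group, cis to the dipole on the far carbon of the vinyl group, to the methylene end of a vinyl azomethine ylide, giving an N-methyl-1-aminodiene.

Compare the two sides bond by bond. H2-C6 forms and H2-C2 breaks. Around them the drawn skeleton is rewritten: C2-C3 rises to a double bond, C10-C5 rises to a double bond, C3-C10 drops to a single bond, and N8-C6 drops to a single bond.

Now the open questions. How high does the energy stand at the saddle point? From which structure is that height counted? How far does the number move when the same structures go to another level? And where does the step end?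

Any height needs a convention. Ours is this: the setting, unless another is named: electronic energy, ωB97M-V/def2-TZVP//B3LYP-D3(BJ)/def2-SVP, the gas phase, with a barrier measured from the reactant at its lowest located minimum. For this saddle point the calculation finds a barrier that comes to 6.2 kcal/mol above the reactant at its lowest located minimum, in electronic energy at ωB97M-V/def2-TZVP//B3LYP-D3(BJ)/def2-SVP in the gas phase.

Turn to the starting point. This is one molecule with no partner to separate from, and the path has a minimum of its own at its reactant end, which can serve as a zero too. The same saddle point then has a barrier that comes to 5.7 kcal/mol above the minimum at the reactant end of the path, in electronic energy at ωB97M-V/def2-TZVP//B3LYP-D3(BJ)/def2-SVP in the gas phase.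

Next comes the level. Hold the structures still and recompute only the energy. Level after level on the same structures (the saddle point and the minima on both sides, from B3LYP-D3(BJ)/def2-SVP), the barrier in electronic energy above the reactant at its lowest located minimum in the gas phase reads 3.0 kcal/mol at B3LYP-D3(BJ)/def2-SVP, 4.2 kcal/mol at M06-2X/6-31G(d), 3.3 kcal/mol at ωB97X-D/def2-SVP, 5.5 kcal/mol at ωB97X-D/def2-TZVP and 6.2 kcal/mol at ωB97M-V/def2-TZVP. Each value can also be set against the level that produced the geometry. For the first alternative, going from B3LYP-D3(BJ)/def2-SVP to M06-2X/6-31G(d)//B3LYP-D3(BJ)/def2-SVP, in electronic energy in the gas phase, raises the barrier, counted from the reactant at its lowest located minimum, by 1.2 kcal/mol. For the second, going from B3LYP-D3(BJ)/def2-SVP to ωB97X-D/def2-SVP//B3LYP-D3(BJ)/def2-SVP, in electronic energy in the gas phase, moves the barrier, counted from the reactant at its lowest located minimum, by 0.3 kcal/mol: the two values count as about the same. For the third, going from B3LYP-D3(BJ)/def2-SVP to ωB97X-D/def2-TZVP//B3LYP-D3(BJ)/def2-SVP, in electronic energy in the gas phase, raises the barrier, counted from the reactant at its lowest located minimum, by 2.5 kcal/mol.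

That leaves the end of the path. The step shows a reaction energy that comes to -22.6 kcal/mol between the minima at the two ends of the path, in electronic energy at B3LYP-D3(BJ)/def2-SVP in the gas phase. The same step shows a reaction energy that comes to -26.2 kcal/mol between the minima at the two ends of the path, in electronic energy at ωB97M-V/def2-TZVP//B3LYP-D3(BJ)/def2-SVP in the gas phase.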